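Two bonds have to be made in `C[N-:2][N+:5]#[C:4]c1cccc(Cl)c1.c1csc([CH:3]=[O:1])c1>>C[N:2]1[N:5]=[C:4](c2cccc(Cl)c2)[O:1][C@H:3]1c1cccs1`: C4-O1 and N2-C3. Against those two, C4-N5 drops to a double bond and O1-C3 drops to a single bond. As drawn, from left to right, this step is a 1,3-dipolar cycloaddition of a nitrile imine to a carbonyl group.

On the left stand two molecules. The nitrile imine is a three-atom chain: N2 at one end carries a methyl group and a formal negative charge, N5 stands between the two ends with a formal positive charge, and C4 at the other end carries a phenyl ring with a chlorine meta to the attachment point. The second molecule is an aldehyde of thiophene: C3 carries one hydrogen, is double-bonded to O1, and is attached to the five-membered thiophene ring at a carbon next to sulfur.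

On the right stands one molecule with no formal charges drawn. Its new ring has five members: N2, N5, C4, O1 and C3. N5 is the one ring nitrogen with no substituent, bonded to N2 and C4 alone. O1 is bonded to two ring carbons. N2 has three single bonds, one of them to the methyl carbon. C3 is a stereocentre, carrying hydrogen, the thiophene ring, O1 and N2, and the product is drawn as one configuration at that carbon.

The energies are electronic, in the gas phase; reaction energies are differences between the separate, relaxed molecules of the two sides; both levels are run on one set of geometries, from B3LYP-D3(BJ)/def2-SVP. This step's reaction energy reads -50.8 kcal/mol at B3LYP-D3(BJ)/def2-SVP and -44.2 kcal/mol at B3LYP-D3(BJ)/def2-TZVP, a shift of +6.6 kcal/mol. In this class, with 80 steps counted, the median shift is +6.3 kcal/mol and eight of ten fall between +5.3 kcal/mol and +7.9 kcal/mol; this step, one of those counted, lies inside that span. On a further step of the class, the estimate of the reaction energy at B3LYP-D3(BJ)/def2-TZVP is the value at B3LYP-D3(BJ)/def2-SVP plus 6.3 kcal/mol, allowing 1.6 kcal/mol (how far that span reaches from its median); such a margin covers the move from one level to the other and says nothing of the error left at the second. On this step: -50.8 kcal/mol plus 6.3 kcal/mol gives -44.5 kcal/mol, where B3LYP-D3(BJ)/def2-TZVP gives -44.2 kcal/mol, a gap of 0.3 kcal/mol, inside the margin; the rule aside, 6.6 kcal/mol separates the value at B3LYP-D3(BJ)/def2-SVP from the value at B3LYP-D3(BJ)/def2-TZVP. With the geometries unchanged, a better level, ωB97M-V/def2-TZVP, gives this step a reaction energy of -58.2 kcal/mol.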